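`CC[C:5]1=[CH:8][CH:7]=[CH:3]C1.N#C[CH:4]=[CH2:1]`

Two new bonds have to be made, C5-C4 and C3-C1. C5 and C3 are the two ends of the diene unit in `CC[C:5]1=[CH:8][CH:7]=[CH:3]C1`, and C4 and C1 are the two alkene carbons of `N#C[CH:4]=[CH2:1]`; C4 bears the cyano group and C5 bears the ethyl group. Within the five-membered ring, C5-C8 drops to a single bond, C7-C3 drops to a single bond, and C8-C7 rises to a double bond. C4-C1 drops to a single bond. The result is the bicyclic `CC[C@]12C=C[C@H](C[C@@H]1C#N)C2`. At the transition state the reacting atoms form a ring of six atoms, and its shape is endo.

How high is the saddle point above the starting molecules? A convention comes before any answer: barriers are counted from the separated molecules; unless something else is named they are given in electronic energy, in the gas phase, at ωB97M-V/def2-TZVP//B3LYP-D3(BJ)/def2-SVP. Under that convention the calculation gives a barrier of 12.8 kcal/mol in electronic energy above the separated molecules at ωB97M-V/def2-TZVP//B3LYP-D3(BJ)/def2-SVP in the gas phase.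

What does the zero-point energy do to this number? With it included, the result is a barrier of 14.8 kcal/mol in electronic energy with zero-point energy above the separated molecules at ωB97M-V/def2-TZVP//B3LYP-D3(BJ)/def2-SVP in the gas phase.

And the thermal terms that lead to the enthalpy? The computed value is a barrier of 13.9 kcal/mol in enthalpy above the separated molecules at ωB97M-V/def2-TZVP//B3LYP-D3(BJ)/def2-SVP in the gas phase.

What happens on the way to the free energy? As the calculation has it, going from electronic energy to free energy (harmonic, 1 atm) at B3LYP-D3(BJ)/def2-SVP in the gas phase raises the barrier, counted from the separated molecules, by 14.8 kcal/mol. On the reference energies this comes out as a barrier of 27.6 kcal/mol in free energy (harmonic, 1 atm) above the separated molecules at ωB97M-V/def2-TZVP//B3LYP-D3(BJ)/def2-SVP in the gas phase.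

Does the treatment of the low modes matter? With the other treatment the saddle point has a barrier of 28.0 kcal/mol in free energy (low modes after Grimme, 1 atm) above the separated molecules at ωB97M-V/def2-TZVP//B3LYP-D3(BJ)/def2-SVP in the gas phase.

Which standard state is meant? For a free energy of dissolved species the standard state is a fixed concentration of each species, one mole per litre, in place of a fixed gas pressure. Kept with the same handling of the low modes, the step then shows a barrier of 26.1 kcal/mol in free energy (low modes after Grimme, 1 M) above the separated molecules at ωB97M-V/def2-TZVP//B3LYP-D3(BJ)/def2-SVP in the gas phase.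

What do other levels of theory make of the same geometries? Side by side, keeping the structures of the saddle point and of the minima on both sides as B3LYP-D3(BJ)/def2-SVP gave them, the barrier in electronic energy above the separated molecules in the gas phase is 7.4 kcal/mol at B3LYP-D3(BJ)/def2-SVP, 6.5 kcal/mol at B3LYP-D3(BJ)/6-31G(d), 9.2 kcal/mol at M06-2X/6-31G(d), 12.5 kcal/mol at M06-2X/def2-TZVP and 12.8 kcal/mol at ωB97M-V/def2-TZVP. Against the level of the geometry, in electronic energy in the gas phase, the change from B3LYP-D3(BJ)/def2-SVP to M06-2X/def2-TZVP//B3LYP-D3(BJ)/def2-SVP raises the barrier, counted from the separated molecules, by 5.1 kcal/mol.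

What does a continuum solvent change? For the one solvent, going from the gas phase to the SMD (solvation model based on density) continuum model of acetonitrile at B3LYP-D3(BJ)/def2-SVP, in electronic energy, moves the barrier, counted from the separated molecules, by 0.2 kcal/mol, which counts as about the same. For the other, going from the gas phase to the SMD (solvation model based on density) continuum model of toluene at B3LYP-D3(BJ)/def2-SVP, in electronic energy, moves the barrier, counted from the separated molecules, by 1.0 kcal/mol, which counts as about the same.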